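`CC[N:6]([SiH3:2])[C:4](C)=[O:1]>>CC/[N:6]=[C:4](\C)[O:1][SiH3:2]`

`C[C:4](=[O:1])[N:6](C1CC1)[SiH3:2]>>C/[C:4]([O:1][SiH3:2])=[N:6]\C1CC1`

The pair shown is made of two reactions of a single class: from left to right as drawn, a 1,3-shift of a silyl group from nitrogen to oxygen each time.

Set side by side, the two reactions differ at one spot: the ethyl member has an ethyl group on N6 where the cyclopropyl member has a cyclopropyl group, a three-carbon ring. Each side of each reaction holds one molecule. In both members the left-hand side is an amide with its silyl group on nitrogen, and the right-hand side is a silyl imidate made of the same atoms, with the silyl group on oxygen. The right-hand side has a new Si2-O1 bond, and the Si2-N6 bond is lost. N6-C4 rises to a double bond, and C4-O1 drops to a single bond. The changed group stands directly on N6 on both sides, so it sits on an atom whose bonds change, and next to C4, another such atom.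

Structures are not part of the comparison: reactants and products are the gas-phase ones in both media; the level B3LYP-D3(BJ)/def2-SVP and electronic energy are common to the four reaction energies; either member's reaction energy is a difference between the reactant and the product, each at its lowest located minimum: right-hand side less left-hand side; lower means further towards the negative; at 1.0 kcal/mol or less apart, two reaction energies are too close to call.

Taken in the gas phase, the reaction energy is 5.8 kcal/mol in the ethyl member's case and 4.0 kcal/mol in the cyclopropyl member's, so that the cyclopropyl member lies 1.8 kcal/mol lower.

In a conductor-like polarizable continuum model of toluene the reaction energy of the ethyl member is 7.1 kcal/mol and that of the cyclopropyl member 5.3 kcal/mol; the cyclopropyl member's reaction energy is the lower of the two, by 1.8 kcal/mol.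

On paper, the cyclopropyl member's reaction forwards and the ethyl member's backwards add up to an exchange, whose energy is the cyclopropyl member's reaction energy less the ethyl member's.

Between the gas phase and the conductor-like model of toluene the shifts in reaction energy are +1.3 kcal/mol for the ethyl member, +1.3 kcal/mol for the cyclopropyl member: the difference stays at -1.8 kcal/mol, the same to the tenth.

From 160 reactions of this class 216 pairs were formed and counted: 0.2 kcal/mol is the median size of a difference's change, 1.1 kcal/mol that of a reaction energy's shift; in eight pairs out of ten the change is 0.3 kcal/mol or less; 95 pairs can be ranked in the gas phase, and in the conductor-like model of toluene the ranking is unchanged in 88, reversed in none and lost, as too close, in 7; this pair is part of that count.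

For one more pair from the class, the difference in the gas phase is kept as the estimate in the conductor-like model of toluene, with 0.3 kcal/mol either way covering eight cases out of ten; of the 95 ranked pairs the ranking survives in 88; single reaction energies are shifted at least twice as much, 1.1 kcal/mol against 0.2 kcal/mol in the median; agreement between the two settings is counted; the accuracy of the continuum model is a separate matter.

The rule holds exactly here: the difference is the same to the tenth at both settings; and the cyclopropyl member keeps the lower reaction energy from the gas phase to the conductor-like model of toluene.

How often such an estimate holds was counted on some computed cases of the class; for further cases it may hold less often.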